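One bond has to be made and one has to be broken in `N#Cc1cccc([C:8](=[CH2:6])/[CH:3]=[CH:2]\[CH:5]=[CH:7]/[CH3:4])c1>>N#Cc1cccc(/[C:8]([CH3:6])=[CH:3]/[CH:2]=[CH:5]\[CH:7]=[CH2:4])c1`: H4-C6 forms and H4-C4 breaks.

The step drawn here, read from left to right, is a [1,7]-sigmatropic hydrogen shift.

What does the reactant hold? It is an open chain of seven carbon atoms, running C4, C7, C5, C2, C3, C8, C6, with a benzene ring on C8. That six-membered ring carries a cyano group meta to the chain. Three double bonds stand in the chain, C5-C7, C2-C3 and C8-C6, and they alternate with the single bonds C4-C7, C5-C2 and C3-C8, which makes the chain a conjugated triene with a methyl group on C7. As drawn, C8 and C5 stand cis on the C2-C3 double bond, and C2 and C4 stand cis on the C5-C7 double bond.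

What sits at the two carbon atoms that H4 connects? C4 is the methyl carbon: it bears H4, two further hydrogens and C7. C6 is a methylene end: it bears two hydrogens and is double-bonded to C8. C7, C5, C2 and C3 bear one hydrogen each, and C8 bears none.

Which other bonds change? C4-C7, C5-C2 and C3-C8 each rise to a double bond. C7-C5, C2-C3 and C8-C6 each drop to a single bond. The benzene ring and the cyano group stand outside these changes.

What is new in the product? C4 is now a methylene end with two hydrogens, and C6 is now a methyl carbon that bears the former H4. As drawn, the benzene ring stands trans to C2 on the new C3-C8 double bond, and C3 and C7 stand cis on the new C5-C2 double bond.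

In this class one molecule passes through the saddle point; level, geometries and harmonic frequencies: B3LYP-D3(BJ)/def2-SVP; an ideal gas, 298.15 K, 1 atm; barriers count from the reactant at its lowest located minimum. From electronic to Gibbs free energy a barrier adds three changes: zero-point energy, thermal enthalpy, and entropy times minus the temperature. This reaction's barrier: 19.0 kcal/mol in electronic energy, 18.6 kcal/mol in free energy; the correction is -0.4 kcal/mol. 333 reactions counted for the class: a median correction of -0.6 kcal/mol, four in five between -1.4 kcal/mol and 0.0 kcal/mol; here it lies inside that range. For a further reaction of the class: its electronic barrier less 0.6 kcal/mol, margin 0.8 kcal/mol: enough in at least four of five counted reactions. What the median correction gives here, 18.4 kcal/mol, misses the computed 18.6 kcal/mol by 0.2 kcal/mol: inside the margin.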